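`N#C[C:3]([CH:8]=[CH2:9])=[CH2:2].C=CC(=O)[CH:4]=[CH2:7]`

A cyano group sits on C3 of `N#C[C:3]([CH:8]=[CH2:9])=[CH2:2]`, an open-chain diene whose four carbons run C2, C3, C8, C9: C2 and C9 are its unsubstituted methylene ends, and C8, next to C3, bears only a hydrogen. The partner `C=CC(=O)[CH:4]=[CH2:7]` is a ketone with a vinyl group on each side of its carbonyl carbon. One of these vinyl groups, C4 and C7, is the dienophile: C4 bears the carbonyl group and C7 is a methylene end. The two molecules join end to end, as C9-C7 forms and C2-C4 forms in the same step. In the diene, C3-C2 and C9-C8 each drop to a single bond and C8-C3 rises to a double bond, while C7-C4 drops to a single bond. At the transition state the reacting atoms form a ring of six atoms, and the path is exo and s-cis: the oxygen of the carbonyl group on C4 lies on the same side of its bond to C4 as the double bond C7-C4. The product `C=CC(=O)[C@H:4]1[CH2:2][C:3](C#N)=[CH:8][CH2:9][CH2:7]1` has a new six-membered ring. On it, C4 bears the carbonyl group with its remaining vinyl group, and C3 bears the cyano group.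

50 reactions that we have computed ourselves make up a card (a summary in numbers, counted over reactions of one class) of this reaction's class: each is, as drawn, a Diels-Alder reaction; all of them pair itaconic anhydride or a monosubstituted alkene with a 1-substituted or 2-substituted open-chain diene, or a 1,1-disubstituted alkene with a 2-substituted one; the card takes, of each reaction, the path that puts the dienophile's carbonyl group on its double bond exo (away from the diene's inner carbons) and places the carbon that bears it 1,3 to the diene's substituted carbon on the new ring. The level is ωB97M-V/def2-TZVP//B3LYP-D3(BJ)/def2-SVP in the gas phase, the energies are electronic, and a barrier counts from the separated molecules. Eight of ten barriers of the card lie between 15.3 kcal/mol and 22.0 kcal/mol; the median is 16.7 kcal/mol. As an estimate for a member left out, the median of the others has a mean absolute error of 2.0 kcal/mol; for 72% of the members it lies within two kcal/mol. Without this reaction in the count the card's median, its estimate, is 16.7 kcal/mol. 14.5 kcal/mol is the barrier from this reaction's own calculation. Of the card's barriers eight in ten fill a range, and this one lies under its lower end. At 2.2 kcal/mol too high, the estimate's miss is about as large as the card's mean error of 2.0 kcal/mol. The two forming bonds go by length on the card: the shorter of each reaction with the shorter ones, the longer with the longer; at the saddle point, the shorter forming bond (C9-C7 here) measures 2.05 Å to 2.13 Å in eight of ten of the card's reactions, 2.10 Å by the card's estimate and 2.14 Å in the calculation; the longer forming bond (C2-C4 here) measures 2.39 Å to 2.50 Å in eight of ten of the card's reactions, 2.46 Å by the card's estimate and 2.45 Å in the calculation.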